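What could be seen before any calculation? Only the drawn structures, the list of bonds that change, and the question asked. The reactant `NC(=O)[C:2]1([CH:7]=O)[CH2:8][CH2:6]1` is a three-membered ring of C2, C8 and C6. C2 carries an amide group and the formyl carbon C7. In the product `NC(=O)[C:2]([CH2:8][CH:7]=O)=[CH2:6]` the ring is gone: C8-C7 forms, C8-C6 breaks, C2-C7 breaks, and C2-C6 rises to a double bond. Energies, distances and the look of the saddle point were hidden.

The forecaster pictured the formyl carbon bridging C2 and C8 while the ring opened. It reasoned that an acyl carbon should migrate readily and that the amide group would help once C2 turned trigonal. The forecaster argued that three bonds would have to reorganise at once, so the barrier should stay high for a thermal step of a single molecule. The bridging carbon was expected to lie roughly equally distant from C2 and C8, with the breaking bond somewhat the shorter of the two, since the forecaster thought that breaking would lag. The forecaster judged that forming and breaking would each be about midway, so the transition state should be central.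

What has to be known first is where C7 sits at the saddle point. The reacting atoms there form a ring of four atoms, and the optimised structure has a C8-C7 distance of 1.58 Å at the transition state. On this new contact, the forecast of 2.15 Å for C8-C7 came out 0.57 Å too long. For scale, the same pair ends at a C8-C7 distance of 1.52 Å at the product end of the path. The old attachment of C7 comes next: it starts from a C2-C7 distance of 1.49 Å at the reactant end of the path and reaches a C2-C7 distance of 1.62 Å at the transition state. The forecast of 2.05 Å for C2-C7 came out 0.43 Å too long. And the ring bond? C8-C6 at the transition state, 2.09 Å, is longer than C2-C7, 1.62 Å.

Distances alone do not tell how far each bond has come, and for that a convention is needed: by bond order is meant the Wiberg bond order in the IAO basis, by charge the IAO charge, at B3LYP-D3(BJ)/def2-SVP. By that measure C8-C7 has made 80% of its change in bond order at the transition state, and C8-C6 has made 58% of its change in bond order. C2-C7 has made 31% of its change in bond order. Against the guess that forming and breaking would each be about midway, C8-C7 has come further and C2-C7 less far. The fourth bond appears as C2-C6 with a bond order of 1.37. Is the motion across the saddle point shared among the bonds? Of the stretching of the three forming and breaking bonds in the imaginary mode, C8-C6 makes up 40%, and the mode itself has a single imaginary frequency of 651i cm-1. The path runs in one stage. On average the three forming and breaking bonds stand at 57% of their change in bond order at the transition state. Regarding the place of the saddle point on the path, the blind forecast that the transition state would be central holds: the transition state is central.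

What remains is the height. A word on conventions: energies are given in electronic energy at ωB97M-V/def2-TZVP//B3LYP-D3(BJ)/def2-SVP in the gas phase, unless something else is named, and a barrier is counted from the minimum at the reactant end of the path. Between the two ends the calculation finds a reaction energy in electronic energy between the minima at the two ends of the path at ωB97M-V/def2-TZVP//B3LYP-D3(BJ)/def2-SVP in the gas phase that comes to -1.2 kcal/mol. The climb to the saddle point comes out as a barrier of 77.7 kcal/mol in electronic energy above the minimum at the reactant end of the path at ωB97M-V/def2-TZVP//B3LYP-D3(BJ)/def2-SVP in the gas phase. Here the blind forecast of 46.0 kcal/mol for the barrier in electronic energy above the minimum at the reactant end of the path at ωB97M-V/def2-TZVP//B3LYP-D3(BJ)/def2-SVP in the gas phase came out 31.7 kcal/mol too low.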